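Both partners in `CS[CH:1]=[C:3]=O.CSC=[C:9]=[O:8]>>CS/C=[C:9]1\[C@@H:1](SC)[C:3](=O)[O:8]1` are the same ketene: a sulfur atom bearing a methyl group sits on the terminal carbon, which also carries one hydrogen, and the central carbon carries the oxygen. In one molecule the terminal carbon is C1 and the central carbon is C3, joined by a double bond; in the other molecule the central carbon C9 is joined by a double bond to O8. Two bonds form, C1-C9 and C3-O8. C1-C3 drops to a single bond, and C9-O8 drops to a single bond. The product holds a four-membered ring with one oxygen atom in it. In this product C1 bears a sulfur group and a hydrogen, C3 keeps its own oxygen as a carbonyl group, and C9 carries a double bond out of the ring to the carbon with the other sulfur group. As drawn, from left to right, this step is a [2+2] cycloaddition of two ketenes to a 4-alkylidene beta-lactone (the diketene type).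

How high is the barrier of this step, and how many values can one saddle point carry when the kind of energy and the method change? The level is ωB97M-V/def2-TZVP//B3LYP-D3(BJ)/def2-SVP in the gas phase and the energies are given in electronic energy, unless something else is named; a barrier is counted from the separated molecules. The calculation gives a 21.7 kcal/mol barrier in electronic energy above the separated molecules at ωB97M-V/def2-TZVP//B3LYP-D3(BJ)/def2-SVP in the gas phase.

Zero-point vibration is the next term to include. With this term the step stands at a 22.7 kcal/mol barrier in electronic energy with zero-point energy above the separated molecules at ωB97M-V/def2-TZVP//B3LYP-D3(BJ)/def2-SVP in the gas phase. The thermal terms come next. The saddle point then shows a 22.2 kcal/mol barrier in enthalpy above the separated molecules at ωB97M-V/def2-TZVP//B3LYP-D3(BJ)/def2-SVP in the gas phase. Going from electronic energy to enthalpy at B3LYP-D3(BJ)/def2-SVP in the gas phase moves the barrier, counted from the separated molecules, by 0.5 kcal/mol, which counts as about the same. The free energy of activation is the difference in free energy between the saddle point and the starting molecules in their standard state. Its value for this step is a 35.7 kcal/mol barrier in free energy (harmonic, 1 atm) above the separated molecules at ωB97M-V/def2-TZVP//B3LYP-D3(BJ)/def2-SVP in the gas phase. With the low modes handled differently, the same saddle point shows a 36.3 kcal/mol barrier in free energy (low modes after Grimme, 1 atm) above the separated molecules at ωB97M-V/def2-TZVP//B3LYP-D3(BJ)/def2-SVP in the gas phase. In the other standard state the step shows a 33.8 kcal/mol barrier in free energy (harmonic, 1 M) above the separated molecules at ωB97M-V/def2-TZVP//B3LYP-D3(BJ)/def2-SVP in the gas phase, and with the low modes handled as well, a 34.4 kcal/mol barrier in free energy (low modes after Grimme, 1 M) above the separated molecules at ωB97M-V/def2-TZVP//B3LYP-D3(BJ)/def2-SVP in the gas phase. Going from electronic energy to free energy (harmonic, 1 M) at B3LYP-D3(BJ)/def2-SVP in the gas phase raises the barrier, counted from the separated molecules, by 12.1 kcal/mol.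

The optimised geometries can also stay untouched while the method for the energy is exchanged. With the saddle point and the minima on both sides kept as optimised at B3LYP-D3(BJ)/def2-SVP, the barrier in electronic energy above the separated molecules in the gas phase comes to 18.8 kcal/mol at B3LYP-D3(BJ)/def2-SVP, 18.7 kcal/mol at B3LYP-D3(BJ)/6-31G(d), 23.6 kcal/mol at ωB97X-D/6-311+G(d,p), 22.2 kcal/mol at ωB97X-D/def2-SVP and 21.7 kcal/mol at ωB97M-V/def2-TZVP. Each of these values can be read against the method of the geometries. Set against B3LYP-D3(BJ)/def2-SVP, B3LYP-D3(BJ)/6-31G(d)//B3LYP-D3(BJ)/def2-SVP moves the barrier, counted from the separated molecules, by 0.1 kcal/mol, which counts as about the same, both in electronic energy in the gas phase. Next in line, set against B3LYP-D3(BJ)/def2-SVP, ωB97X-D/def2-SVP//B3LYP-D3(BJ)/def2-SVP raises the barrier, counted from the separated molecules, by 3.4 kcal/mol, both in electronic energy in the gas phase. Last of the three, set against B3LYP-D3(BJ)/def2-SVP, ωB97X-D/6-311+G(d,p)//B3LYP-D3(BJ)/def2-SVP raises the barrier, counted from the separated molecules, by 4.8 kcal/mol, both in electronic energy in the gas phase.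

The step ends at the ring of the product. For that end point, the calculation arrives at a reaction energy in electronic energy between the minima at the two ends of the path at ωB97M-V/def2-TZVP//B3LYP-D3(BJ)/def2-SVP in the gas phase that comes to -23.0 kcal/mol, beside a reaction energy in electronic energy between the minima at the two ends of the path at B3LYP-D3(BJ)/def2-SVP in the gas phase that comes to -20.5 kcal/mol.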